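The groups next to the metal come first in answering your question about that ring hydrogen: `[Rh+2:5]<-1<-2<-3<-4(<-[n:2]5c(cccc5-c5ccc(O)c(C)[cH:4]5)C(=O)c5cc(cc(O)c5)F)([O:3]C(=[O:1])C)<-[c-]5([c]4(C)[c]1([c]3(C)[c]25C)C)C>>[Rh+2:5]<-1<-2<-3<-4<-5([c:4]6c(C)c(O)ccc6-c6[n:2]5c(ccc6)C(=O)c5cc(cc(c5)F)O)(<-[O:3]=C(C)[OH:1])<-[c-]5([c]1(C)[c]2(C)[c]3([c]45C)C)C`. At the start Rh5 carries pentamethylcyclopentadienyl and acetate, and the pyridine nitrogen N2 holds Rh5 as well. A neural network potential named OrbMol v2 produced both geometries and energies. C4 lies on the aryl ring attached to the pyridine, between the link to that pyridine and the ring carbon bearing a methyl group, and O1 is the other oxygen of the acetate held through O3. The far flank of the pyridine carries a ketone leading to a ring with fluorine and hydroxyl groups, and that part stays a bystander. The change drawn is a metalation of an aromatic carbon by rhodium, with the proton passed to a bound carboxylate. In the drawing Rh5-C4 and H4-O1 form while C4-H4 breaks. In the end drawing, Rh5, N2, C4 and the two carbons of the link complete a five-membered ring, and acetic acid stays on Rh5 through O3. Where does C4 sit before the step begins? At the start C4 touches Rh5, though no bond is drawn. At the outset Rh5-C4 is 2.62 Å, at the top 2.22 Å, at the finish 2.05 Å. How far has the hydrogen travelled at the top? C4-H4 runs from 1.10 Å at the outset to 1.35 Å at the top, and at the top H4-O1 is 1.31 Å, at the finish 0.99 Å. The angle C4-H4-O1 measures 165° at the top. What do the two held donors do meanwhile? At the outset Rh5-N2 is 2.17 Å, at the top 2.14 Å, at the finish 2.12 Å. Rh5-O3 is 2.05 Å at the outset, 2.10 Å at the top and 2.16 Å at the finish. The angle O3-Rh5-C4 measures 100° at the top, and the angle N2-Rh5-C4 runs from 76° at the top to 78° at the finish. What charge does the whole complex carry? The system bears a single positive charge, and no counterion was included. OrbMol v2 approximates ωB97M-V/def2-TZVPD, and a small network taught at this level on similar steps corrected its electronic energies. Zero-point energy is missing from the electronic energies, and a hydrogen moves in this step. Which form of the complex serves as the start of the energy scale? The start is the form with one carboxylate arm free, and the cost of reaching it from the chelate is left out. Barriers count from the starting minimum, in gas-phase electronic energy. The hydrogen crosses over an 8.4 kcal/mol barrier. The barrier comes from one initial conformer. The step ends 5.1 kcal/mol below its start, and from there the climb takes 13.5 kcal/mol for the reverse step.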